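`O=[CH:8][NH:7][C:3](O)=[O:6]`

Four atoms make up the ring in which the bonds change at the saddle point: C8, N7, C3 and O6. In the reactant `O=[CH:8][NH:7][C:3](O)=[O:6]` the formyl carbon C8 is bonded to N7, N7 carries a hydrogen and is bonded to C3, and C3 bears a hydroxyl group and the doubly bonded oxygen O6. In the product `[H]/[N:7]=[C:3](\O)[O:6][CH:8]=O` the formyl group stands on O6. The whole change reads `O=[CH:8][NH:7][C:3](O)=[O:6]>>[H]/[N:7]=[C:3](\O)[O:6][CH:8]=O`. One bond forms and one breaks: C8-O6 forms, and N7-C8 breaks. The two bonds that hold the ring between these ends change their drawn order in the same step: N7-C3 rises to a double bond, and C3-O6 drops to a single bond. The hydrogen on N7 and the hydroxyl group on C3 stay where they are, so the step is a migration of the formyl group from nitrogen to oxygen across the central carbon.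

The saddle point and the minima on both sides of it were optimised at B3LYP-D3(BJ)/def2-SVP, and the other levels are single points on those geometries. How high is the barrier of this formyl migration? By how much does the number differ once the geometry's own level is exchanged for another? A convention comes before any energy: what follows is electronic energy at B3LYP-D3(BJ)/def2-SVP in the gas phase wherever nothing else is named, with each barrier counted from the minimum at the reactant end of the path.

The shifts are taken one level after another. For the single points of the first of the other levels, in electronic energy in the gas phase, the change from B3LYP-D3(BJ)/def2-SVP to M06-2X/def2-TZVP//B3LYP-D3(BJ)/def2-SVP moves the barrier, counted from the minimum at the reactant end of the path, by 0.8 kcal/mol, which counts as about the same. For the second of them, in electronic energy in the gas phase, the change from B3LYP-D3(BJ)/def2-SVP to ωB97M-V/def2-TZVP//B3LYP-D3(BJ)/def2-SVP lowers the barrier, counted from the minimum at the reactant end of the path, by 2.2 kcal/mol.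

The barriers themselves stand in the same order of levels: on the geometries optimised at B3LYP-D3(BJ)/def2-SVP, the saddle point's and those of the minima on both sides, the barrier in electronic energy above the minimum at the reactant end of the path in the gas phase comes to 49.7 kcal/mol at B3LYP-D3(BJ)/def2-SVP, 48.9 kcal/mol at M06-2X/def2-TZVP and 47.5 kcal/mol at ωB97M-V/def2-TZVP.

What does the exchange of the nitrogen-bound formyl group for an oxygen-bound one cost between the two minima? At the geometry's own level the calculation finds a 27.6 kcal/mol reaction energy in electronic energy between the minima at the two ends of the path at B3LYP-D3(BJ)/def2-SVP in the gas phase. The single points of the next level yield a 24.3 kcal/mol reaction energy in electronic energy between the minima at the two ends of the path at M06-2X/def2-TZVP//B3LYP-D3(BJ)/def2-SVP in the gas phase. For the remaining level the computed value is a 25.2 kcal/mol reaction energy in electronic energy between the minima at the two ends of the path at ωB97M-V/def2-TZVP//B3LYP-D3(BJ)/def2-SVP in the gas phase.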